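Start with the alkene partner, `[CH2:8]=[C:6](SC)C(=O)OC`: C6 carries two groups, the methyl ester and the methylthio group, and C8 at the other end of the double bond is a plain methylene with two hydrogens. One alkene carbon holds both substituents and the other holds none. The second partner, `[CH:1]#[N+:4][CH2-:2]`, is a chain of three heavy atoms: C1 bears one hydrogen, N4 stands in the middle with a formal plus charge, and C2 is a methylene end with a formal minus charge.

Written out with labels, the reaction is `[CH:1]#[N+:4][CH2-:2].COC(=O)[C:6](SC)=[CH2:8]>>COC(=O)[C@@:6]1(SC)[CH2:2][N:4]=[CH:1][CH2:8]1`.

Which end meets which? Read off the product, C1 is joined to C8 and C2 is joined to C6, so the methylene end of the chain lands on the carbon with the ester and the methylthio group, and the carbon with one hydrogen lands on the plain methylene. Two bonds form, C1-C8 and C2-C6, in the same step. C8-C6 drops to a single bond. The product is a five-membered ring, running C6, C2, N4, C1, C8 and back to C6. In that ring N4 is double-bonded to C1, which keeps its one hydrogen. C2 stands between N4 and C6 as a ring methylene, and C8 stands between C1 and C6 as another. The drawn product carries no formal charge. No hydrogen moves between atoms in the drawing, and the ester and the methylthio group come through with their own bonds unchanged. C6 ends as a ring carbon with four different neighbours, and the product is drawn with one configuration there.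

How high is the barrier on the way to that product?

Each number in a solvent rests on single points at the gas-phase geometries, in electronic energy at B3LYP-D3(BJ)/def2-SVP, and is set against the gas phase; the barrier is counted from the complex of the two partners; up to 0.5 kcal/mol counts as about the same. The calculation arrives at a barrier of 3.0 kcal/mol in the gas phase. For acetonitrile, the conductor-like model lowers the barrier by 1.1 kcal/mol; SMD lowers it by 0.5 kcal/mol: the second counts as about the same as in the gas phase. For toluene, the conductor-like model lowers the barrier by 0.6 kcal/mol; SMD lowers it by 0.4 kcal/mol: the second counts as about the same as in the gas phase. Between the two solvents in the conductor-like model the barrier differs by 0.5 kcal/mol, which counts as about the same. The charges are IAO charges. The labelled atoms are the chain atoms C1, N4 and C2 and the alkene carbons C6 and C8, where C1-C8 and C2-C6 form and C8-C6 drops to a single bond. At the transition state the labelled atoms bear 0.15 e less charge, signs aside, than at the reactant end of the path. In every 100 steps computed alike whose labelled atoms bear over 0.10 e less charge, signs aside, at the transition state, acetonitrile in the conductor-like model lowers the barrier in 31, raises it in 33 and leaves it about the same in 36: this step belongs to the 31 with the lower barrier; in SMD acetonitrile leaves this step's barrier about the same.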